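Look at the two molecules as drawn: the furan `CC[c:4]1o[cH:8][cH:7][cH:5]1` and the aldehyde `Fc1cccc([CH:9]=[O:1])c1`. The ethyl group sits on C4, one of the two ring carbons bonded to the furan oxygen. The other such carbon, C8, carries a hydrogen. On the aldehyde, C9 carries a hydrogen and the fluorinated aryl ring, and its double bond goes to O1.

What can happen? C9 and O1 must bridge C4 and C8, and you can pair them in two ways. In the ortho pairing, C4-C9 and C8-O1 form: `CC[c:4]1o[cH:8][cH:7][cH:5]1.Fc1cccc([CH:9]=[O:1])c1>>CC[C@:4]12O[C@H:8]([CH:7]=[CH:5]1)[O:1][C@@H:9]2c1cccc(F)c1`. In the meta pairing, C8-C9 and C4-O1 form: `CC[c:4]1o[cH:8][cH:7][cH:5]1.Fc1cccc([CH:9]=[O:1])c1>>CC[C@:4]12O[C@H:8]([CH:7]=[CH:5]1)[C@H:9](c1cccc(F)c1)[O:1]2`. In every path C9-O1 drops to a single bond and C5-C7 rises to a double bond. Each pairing comes as an endo path and an exo path, with the same bonds and a different product; the exo products are `CC[C@@]12C=C[C@@H](O[C@@H]1c1cccc(F)c1)O2` and `CC[C@@]12C=C[C@@H](O1)[C@@H](c1cccc(F)c1)O2`.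

What would you expect from these structures alone? The forecaster reasoned that the ethyl group would donate electron density most strongly to C8. It reasoned that the fluorine would sharpen the electron-poor character of C9, so that C8-C9 should be the best-matched bond. The forecaster argued that the meta pairing would also place the small O1 next to the ethyl-bearing C4. The forecaster thought that the aryl ring would gain contact with the furan pi system in an endo transition state and lose it in an exo one. In the ortho pairing the forecaster expected the exo aryl ring to collide with the ethyl group on C4. The forecaster expected that the barriers would rise from endo meta through exo meta and endo ortho to exo ortho.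

Unless the sentence names something else, read every energy as electronic energy at ωB97M-V/def2-TZVP on geometries from B3LYP-D3(BJ)/def2-SVP in the gas phase and every barrier as measured from the separated molecules. On the four barriers: the blind forecast that the barriers would rise in the order the endo meta path, the exo meta path, the endo ortho path and the exo ortho path holds as far as the calculation tells them apart: in rising order of the barrier in electronic energy above the separated molecules at ωB97M-V/def2-TZVP//B3LYP-D3(BJ)/def2-SVP in the gas phase: the endo meta path, 21.2 kcal/mol, and the exo meta path, 22.0 kcal/mol, about the same; the endo ortho path, 23.1 kcal/mol, and the exo ortho path, 24.1 kcal/mol, about the same.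

How far have the new bonds come at each saddle point? The reacting atoms form a ring of six atoms in all four. Bond orders are Wiberg bond orders in the IAO basis, at B3LYP-D3(BJ)/def2-SVP. The optimised endo meta structure has 1.88 Å for C8-C9 and 1.97 Å for C4-O1 at the transition state of the endo meta path, and the two forming bonds have made 54% of their change in bond order on average. Its exo meta partner has 1.89 Å for C8-C9 and 1.96 Å for C4-O1 at the transition state of the exo meta path, and the two forming bonds have made 53% of their change in bond order on average. In the ortho pairing, the endo structure shows 1.92 Å for C4-C9 and 1.92 Å for C8-O1 at the transition state of the endo ortho path, and the two forming bonds have made 54% of their change in bond order on average. The exo ortho structure shows 1.96 Å for C4-C9 and 1.88 Å for C8-O1 at the transition state of the exo ortho path, and the two forming bonds have made 55% of their change in bond order on average.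

What of the two meta paths? The barrier in electronic energy above the separated molecules at ωB97M-V/def2-TZVP//B3LYP-D3(BJ)/def2-SVP in the gas phase of the endo meta path and that of the exo meta path lie 0.8 kcal/mol apart, which counts as about the same, and the endo meta path and the exo meta path lie too close to name a winner. Now set the two endo paths side by side: the barrier in electronic energy above the separated molecules at ωB97M-V/def2-TZVP//B3LYP-D3(BJ)/def2-SVP in the gas phase of the endo meta path lies 1.9 kcal/mol below that of the endo ortho path. Beside the exo ortho path, the barrier in electronic energy above the separated molecules at ωB97M-V/def2-TZVP//B3LYP-D3(BJ)/def2-SVP in the gas phase of the endo meta path lies 2.9 kcal/mol below that of the exo ortho path.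

Where on the way do the saddle points stand? The transition state is central in all four paths. And the balance between the two new bonds? In rising order of the synchronicity at the transition state: the endo meta path, 0.81, and the exo meta path, 0.81, about the same; the endo ortho path, 0.88, and the exo ortho path, 0.91, about the same.

Now the products. For these, the calculation has a reaction energy on the endo meta path of 0.9 kcal/mol in electronic energy between the separate, relaxed molecules of the two sides at ωB97M-V/def2-TZVP//B3LYP-D3(BJ)/def2-SVP in the gas phase. Next comes a reaction energy on the exo meta path of 1.1 kcal/mol in electronic energy between the separate, relaxed molecules of the two sides at ωB97M-V/def2-TZVP//B3LYP-D3(BJ)/def2-SVP in the gas phase. Then stands a reaction energy on the endo ortho path of 2.0 kcal/mol in electronic energy between the separate, relaxed molecules of the two sides at ωB97M-V/def2-TZVP//B3LYP-D3(BJ)/def2-SVP in the gas phase. Beside it lies a reaction energy on the exo ortho path of 2.4 kcal/mol in electronic energy between the separate, relaxed molecules of the two sides at ωB97M-V/def2-TZVP//B3LYP-D3(BJ)/def2-SVP in the gas phase.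

Does the reaction energy go along with the barrier here?

Among the four paths, in every pair that differs in both, the lower barrier in electronic energy above the separated molecules at ωB97M-V/def2-TZVP//B3LYP-D3(BJ)/def2-SVP in the gas phase goes with the lower reaction energy between the separate, relaxed molecules of the two sides; in one further pair the barrier differs though the reaction energy does not.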